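What is the barrier of the step `CC[N:8]1CCCC1.C#C[CH2:9][Br:3]>>C#C[CH2:9][N+:8]1(CC)CCCC1.[Br-:3]`, and what does its transition state look like? The forecaster thought that the ring of the amine would pull its substituents back and leave the lone pair on N8 exposed, so that N8 should be a good nucleophile. As drawn, from left to right, this step is a Menshutkin reaction (an amine with an alkyl halide). Partner A is `CC[N:8]1CCCC1`, which bears N8, and partner B is `C#C[CH2:9][Br:3]`, which bears Br3 and C9. N8 stands in a five-membered ring and carries an ethyl group. C9 carries Br3 and is joined to the triple bond, so N8-C9 forms and C9-Br3 breaks in the same step.

The forecaster reasoned that the triple bond next to C9 should ease the trigonal transition state through overlap of its pi system with the forming and breaking bonds. It reasoned that the same triple bond would also draw electron density away inductively. The forecaster argued that bromide should be a good leaving group on a long and weak carbon-bromine bond. The forecaster concluded that all of these points should bring the barrier down from that of a simple primary alkyl bromide. As to the geometry, the forecaster reasoned that charge separation should make the transition state somewhat product-like, but that the triple bond and the good leaving group would pull it back toward the middle. The forecaster pictured C9-Br3 as stretched and N8-C9 as still well longer than in the product. It concluded that the transition state should be central.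

Turning to the calculation, the path runs in one stage. The transition state carries a single imaginary frequency of 365i cm-1. N8-C9 makes up 54% of the stretching of the two forming and breaking bonds in the imaginary mode, and C9-Br3 makes up 46% of the stretching of the two forming and breaking bonds in the imaginary mode.

Take the carbon-bromine bond of partner B. The path opens with a C9-Br3 distance of 2.02 Å at the reactant end of the path, and the transition state has a C9-Br3 distance of 2.42 Å at the transition state. The forecast of 2.45 Å for C9-Br3 came out 0.03 Å too long, which counts as a hit.

The new bond comes next: N8-C9 forms between the nitrogen of partner A and the methylene carbon of partner B. The path ends with an N8-C9 distance of 1.52 Å at the product end of the path, and the optimised transition state has an N8-C9 distance of 2.38 Å at the transition state. The forecast of 2.10 Å for N8-C9 came out 0.28 Å too short.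

By bond order is meant the Wiberg bond order in the IAO basis, by charge the IAO charge, at B3LYP-D3(BJ)/ma-def2-SVP (with p functions on hydrogen). How far have the two bonds come at the transition state? The structure shows N8-C9 with a bond order of 0.24 at the transition state and C9-Br3 with a bond order of 0.51. N8-C9 stands at 24% of its change in bond order, and C9-Br3 stands at 44% of its change in bond order. On average the two forming and breaking bonds stand at 34% of their change in bond order. On the look of the transition state, the blind forecast that the transition state would be central does not hold: the transition state is early.

The atoms come next. Br3 goes from -0.13 e on Br3 at the reactant end of the path to -0.52 e on Br3 at the transition state, and N8 goes from -0.26 e on N8 at the reactant end of the path to -0.16 e on N8 at the transition state. Between the two molecules, partner A has given up 0.27 e of charge at the transition state, and partner B has taken up 0.27 e of charge at the transition state. On the orbital side, the gap from the HOMO of partner A to the LUMO of partner B at B3LYP-D3(BJ)/ma-def2-SVP (with p functions on hydrogen), 4.5 eV, is smaller than the gap from the HOMO of partner B to the LUMO of partner A at B3LYP-D3(BJ)/ma-def2-SVP (with p functions on hydrogen), 8.2 eV.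

For the energies, the level is ωB97M-V/def2-TZVP//B3LYP-D3(BJ)/ma-def2-SVP (with p functions on hydrogen) in a conductor-like polarizable continuum model of acetonitrile and the energies are given in free energy (low modes after Grimme, 1 M), unless something else is named; a barrier is counted from the complex of the two partners; the geometries were optimised in that medium too. Bending each partner into its shape at the transition state has a price. Partner A shows an electronic distortion energy of partner A of 0.6 kcal/mol at B3LYP-D3(BJ)/ma-def2-SVP (with p functions on hydrogen) in a conductor-like polarizable continuum model of acetonitrile. Partner B shows an electronic distortion energy of partner B of 13.2 kcal/mol at B3LYP-D3(BJ)/ma-def2-SVP (with p functions on hydrogen) in a conductor-like polarizable continuum model of acetonitrile. Against these stands an electronic interaction energy of -12.6 kcal/mol between the two distorted partners at the transition state at B3LYP-D3(BJ)/ma-def2-SVP (with p functions on hydrogen) in a conductor-like polarizable continuum model of acetonitrile. Over the whole step the calculation reaches a reaction energy in free energy (low modes after Grimme, 1 M) between the minima at the two ends of the path at ωB97M-V/def2-TZVP//B3LYP-D3(BJ)/ma-def2-SVP (with p functions on hydrogen) in a conductor-like polarizable continuum model of acetonitrile that comes to -23.7 kcal/mol. The remaining question is the climb itself, and here the calculation gives a 14.0 kcal/mol barrier in free energy (low modes after Grimme, 1 M) above the complex of the two partners at ωB97M-V/def2-TZVP//B3LYP-D3(BJ)/ma-def2-SVP (with p functions on hydrogen) in a conductor-like polarizable continuum model of acetonitrile. The blind forecast of 17.0 kcal/mol for the barrier in free energy (low modes after Grimme, 1 M) above the complex of the two partners at ωB97M-V/def2-TZVP//B3LYP-D3(BJ)/ma-def2-SVP (with p functions on hydrogen) in a conductor-like polarizable continuum model of acetonitrile came out 3.0 kcal/mol too high.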